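Which bonds have to be made and which broken? The reaction as drawn is `CC(=O)[C:3]1=[CH:1][CH2:8]O[CH2:4]1>>CC(=O)[c:3]1[cH:1][cH:8]o[cH:4]1.[H][H]`. On the left stands `CC(=O)C1=CCOC1`; on the right stand `CC(=O)c1ccoc1` and `[H][H]`.

One bond forms: H8-H4, the bond of the dihydrogen molecule. Two bonds break: H8-C8 and C4-H4. H8 leaves C8, H4 leaves C4, and the two hydrogens depart as one molecule.

As drawn, from left to right, this step is a loss of dihydrogen from a five-membered ring (a 1,4-elimination across the ring).

What becomes of the ring? In the reactant it has five atoms: C3, C1, C8, the oxygen and C4. Its one double bond lies between C1 and C3. Three bonds of the ring change their drawn order in going to the furan ring of the product. C8-C1 rises to a double bond. C3-C4 rises to a double bond. C1-C3 drops to a single bond. The ring stays closed, with the same five atoms, and its two carbon-oxygen bonds are drawn as single bonds on both sides.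

What do the reacting atoms bear? C8 and C4 are both methylene carbons of the reactant, and each is bonded to the ring oxygen. Each gives up one hydrogen and keeps the other, so each ends as a ring carbon with one hydrogen. C1 carries one hydrogen on both sides of the arrow. C3 carries no hydrogen: the acetyl group sits on it, and that group is drawn the same in reactant and product.

How do the two ends of the ring differ? C4 is bonded directly to C3, the carbon with the acetyl group. C8 is bonded to C1, the carbon with the hydrogen, and the acetyl group stands one atom further off. The two hydrogens thus leave carbons with different neighbours.

What remains to be settled? The calculation follows a path from the saddle point down to both ends. How far have H8-H4, H8-C8 and C4-H4 come at that saddle point?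

Counted from the minimum at the reactant end of the path, the energies are electronic, at B3LYP-D3(BJ)/def2-SVP in the gas phase; how far a bond has come is measured by the share made of its change in Wiberg bond order from end to end of the path. The barrier comes to 50.9 kcal/mol, the reaction energy to +11.6 kcal/mol. The saddle point has H8-H4 at 1.05 Å (bond order 0.42), H8-C8 at 1.52 Å (bond order 0.45) and C4-H4 at 1.49 Å (bond order 0.47). There the three forming and breaking bonds have come 48% of their way on the mean; in its class, 128 steps computed alike, the median is 47% and eight of ten lie between 45% and 55%: this step lies inside that span. Up to a reaction energy of +10.1 kcal/mol, their median, these steps make up the less uphill half, with saddle points at a median of 45%; the other half at 48%: in this class the bonds have come less far at the saddle points of the less uphill steps; this step is of the more uphill half. Beside two other classes computed alike, from the most downhill on, each with its median reaction energy and the median of how far the bonds have come at its saddle points: 45 steps of the kind an addition of a singlet carbene to an alkyne (a cyclopropene forms): -66.8 kcal/mol, 26%; 66 steps of the kind a transfer of two hydrogens from formic acid to a carbonyl group, drawn as one step: -17.7 kcal/mol, 42%; this step's own class, 128 steps: +10.1 kcal/mol, 47%. Within 8 points of the median of this step's class: there lie eight of ten or more of its steps, and so much a next step of the class has to allow for; less far the less uphill that next step is.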